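Which bonds have to be made and broken when you go through `[CH2:7]=[CH:2][CH:5]=[O:9].CCO[CH:1]=[CH2:4]>>CCO[C@@H:1]1[O:9][CH:5]=[CH:2][CH2:7][CH2:4]1`? As drawn, from left to right, this step is a hetero-Diels-Alder reaction of a heterodiene with an alkene.

Take the two molecules one at a time. The heterodiene is acrolein, `[CH2:7]=[CH:2][CH:5]=[O:9]`: four atoms in a row, C7, C2, C5 and O9, with a double bond between C7 and C2 and another between C5 and O9. C7 is a methylene end. C2 carries one hydrogen. C5 is the aldehyde carbon, also with one hydrogen, and O9 is its carbonyl oxygen. The alkene is ethyl vinyl ether, `CCO[CH:1]=[CH2:4]`. Here C4 is a methylene end, double-bonded to C1, and C1 carries one hydrogen and the ethoxy group, joined through that group's oxygen.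

What do you have to make? Two new bonds. C7-C4 forms between the two methylene ends, and O9-C1 forms between the carbonyl oxygen and the carbon with the ethoxy group. And what has to go? No bond breaks outright. C7-C2 drops to a single bond, C5-O9 drops to a single bond, C4-C1 drops to a single bond, and C2-C5 rises to a double bond.

Where do you end up? At `CCO[C@@H:1]1[O:9][CH:5]=[CH:2][CH2:7][CH2:4]1`, a six-membered ring. Walk round it. O9 is the ring oxygen, bonded to C5 and C1. C5 and C2 are now the double-bonded pair, each with one hydrogen. C7 and C4 are two neighbouring methylene groups. C1 closes the ring and carries two oxygens, O9 and the oxygen of the ethoxy group, along with its hydrogen. It is the one stereocentre, drawn with a single configuration.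

What sits on the reacting atoms? Go through all six: C7, C2, C5, O9, C1 and C4. The ethoxy group on C1 is the only substituent among them; the carbons otherwise bear hydrogens alone, and O9 bears nothing. At the saddle point these six atoms form a ring, and the shape is exo.

Counted from the complex of the two partners, the energies are electronic, at B3LYP-D3(BJ)/def2-SVP in the gas phase; how far a bond has come is measured by the share made of its change in Wiberg bond order from end to end of the path. The barrier comes to 14.3 kcal/mol, the reaction energy to -31.0 kcal/mol. The saddle point in numbers: C7-C4 1.99 Å (bond order 0.50) and O9-C1 2.41 Å (bond order 0.16). 34%: so far, on the mean, the two forming bonds have come at the saddle point; over 165 steps of the class, computed alike, the median is 35%, and the middle eight tenths run from 28% to 42%: this step lies inside that span. Up to a reaction energy of -29.0 kcal/mol, their median, these steps make up the more downhill half, with saddle points at a median of 30%; the other half at 39%: in this class the bonds have come less far at the saddle points of the more downhill steps; this step is of the more downhill half. Three classes computed alike, in the order of their median reaction energies, each with that median and with the median of how far the bonds have come at its saddle points: a 1,3-dipolar cycloaddition of an azomethine imine to an alkene, 120 steps: -37.5 kcal/mol, 31%; this step's class, 165 steps: -29.0 kcal/mol, 35%; a retro-Diels-Alder loss of an alkyne from a 7-oxanorbornadiene to a furan, 90 steps: +11.2 kcal/mol, 60%. Of every 100 steps of this step's class 63 have the bond in C7-C4's place further along at the saddle point, 0 the one in O9-C1's place, and in 37 the two are level or no call can be made; in this step C7-C4 is the further along. A next step of this step's class has 7 points to allow for around the class's median: eight of ten or more of its steps keep within that; less far the more downhill that next step is.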